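`CO/[CH:4]=[CH:5]/[CH:1]=[CH2:9].COC[CH:6]=[S:7]`

C4-C6 and C9-S7 are the two bonds that have to form in `CO/[CH:4]=[CH:5]/[CH:1]=[CH2:9].COC[CH:6]=[S:7]>>COC[C@@H:6]1[C@H:4](OC)[CH:5]=[CH:1][CH2:9][S:7]1`. None of the drawn bonds breaks outright. C4-C5, C1-C9 and C6-S7 each drop to a single bond, and C5-C1 rises to a double bond. As drawn, from left to right, this step is a hetero-Diels-Alder reaction of a diene with a thiocarbonyl compound. Partner A is `[CH2:9]=[CH:1]/[CH:5]=[CH:4]/OC`, which bears C1, C4, C5 and C9, and partner B is `COC[CH:6]=[S:7]`, which bears C6 and S7.

Now the groups on the reacting atoms. C4 carries a methoxy group, C6 carries a methoxymethyl group, C9 is a methylene end, and S7 is bound to C6 alone. The new ring holds six atoms: S7, C6, C4, C5, C1 and C9, with the two ether-bearing groups on the neighbouring carbons C4 and C6. How do the two new bonds share the work of closing this ring, how high is the climb, and which partner gives electrons?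

The transition state in the calculation is endo, and its reacting atoms form a ring of six atoms. How long are the new bonds there? The optimised structure has C4-C6 at 2.33 Å and C9-S7 at 2.44 Å at the transition state, on the way to a C4-C6 distance of 1.54 Å at the product end of the path and a C9-S7 distance of 1.83 Å.

How far has each bond come? To follow that, note that bond orders are Wiberg bond orders in the IAO basis and charges are IAO charges, at B3LYP-D3(BJ)/def2-SVP. The forming bonds carry a bond order of 0.30 for C4-C6 at the transition state and a bond order of 0.37 for C9-S7. C4-C6 has covered 29% of the way to its product bond order, and C9-S7 has covered 34% of the way to its product bond order. On average the two forming bonds stand at 31% of their change in bond order. The bonds that shift between double and single carry a bond order of 1.37 for C5-C1, a bond order of 1.43 for C4-C5 and a bond order of 1.51 for C6-S7.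

Where on the path does this place the saddle point? The transition state is early. Do the two new bonds move in step along the way? Along the path C9-S7 and C4-C6 change together, and the calculation gives a synchronicity of 0.92 at the transition state. The path has a single stage.

How high is the climb? For the energies, energies are given in enthalpy at ωB97M-V/def2-TZVP//B3LYP-D3(BJ)/def2-SVP in the gas phase and a barrier is counted from the separated molecules, unless something else is named. The calculation arrives at a barrier of 10.1 kcal/mol at ωB97M-V/def2-TZVP//B3LYP-D3(BJ)/def2-SVP in the gas phase, in enthalpy, above the separated molecules.

Which partner gives electrons? Two gaps between frontier orbitals bear on the question: the gap from the HOMO of partner B to the LUMO of partner A at B3LYP-D3(BJ)/def2-SVP, 5.6 eV, is larger than the gap from the HOMO of partner A to the LUMO of partner B at B3LYP-D3(BJ)/def2-SVP, 3.3 eV. Partner A has given up 0.19 e of charge at the transition state, and partner B has taken up 0.19 e of charge at the transition state.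

What does it cost, in electronic energy, to bend each partner into shape, and what comes back from their contact? The 16.4 kcal/mol of electronic energy to distort partner A, the 5.9 kcal/mol of electronic energy to distort partner B and the electronic interaction energy of -20.0 kcal/mol between them add up to the barrier of 2.3 kcal/mol in electronic energy above the separated molecules at B3LYP-D3(BJ)/def2-SVP in the gas phase.

Where does the step end? It closes on the ring `COC[C@H]1SCC=C[C@H]1OC`, with a reaction energy of -36.9 kcal/mol at ωB97M-V/def2-TZVP//B3LYP-D3(BJ)/def2-SVP in the gas phase, in enthalpy, between the separate, relaxed molecules of the two sides.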